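`[H]/[N:5]=[C:9](/C)[CH:4]=[C:1]=C`

Four atoms carry this reaction, and they close into a ring: N5, C9, C4 and C1. In the open reactant `[H]/[N:5]=[C:9](/C)[CH:4]=[C:1]=C` they stand in a chain. N5 is an imine nitrogen with one hydrogen, doubly bonded to C9. C9 bears a methyl group and is singly bonded to C4. C4 is doubly bonded to C1, and C1 is the middle carbon of an allene, doubly bonded to a terminal methylene as well. In the product `C=[C:1]1[NH:5][C:9](C)=[CH:4]1` the chain has become a four-membered ring with the methylene still attached outside it.

What has to change can be read off the two drawings. N5-C1 forms, and it is the one new bond. C9-N5 drops to a single bond. C9-C4 rises to a double bond. C4-C1 drops to a single bond. The double bond from C1 to the outer methylene is drawn the same on both sides, and the hydrogen stays on N5.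

A sceptic wants more than arrows. How close are N5 and C1 at a given point of the path, and how much bond is there between them? What does the molecule cost in energy at that point? Where on the path does the transition state lie? How high is the barrier, and what does a second level of theory say about it?

Two conventions have to be fixed. On bonding, the bond orders are of Wiberg's kind, in the IAO basis. On energy, what follows is electronic energy at B3LYP-D3(BJ)/def2-SVP in the gas phase wherever nothing else is named, with each barrier counted from the minimum at the reactant end of the path.

Start near the reactant end of the stretch and look at the gap between the two chain ends, N5 and C1. In the calculation, at 5% of the stretch of the path in which the bonds change the electronic energy at B3LYP-D3(BJ)/def2-SVP in the gas phase is 27.5 kcal/mol above the minimum at the reactant end of the path, with N5-C1 at 2.37 Å (bond order 0.14).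

The next thing to know is where the top is. By the computed path, the transition state lies at 43% of the stretch of the path in which the bonds change. As for its character, judged by how far the bond changes have come, the transition state is central. A related question concerns the new bond alone: at which point has it come midway? The bond orders say that N5-C1 is half changed at 42% of the stretch of the path in which the bonds change.

Now look again at the same two atoms on the product side of the top. What are the distance, the bond order and the energy there? Here at 48% of the stretch of the path in which the bonds change the electronic energy at B3LYP-D3(BJ)/def2-SVP in the gas phase is 46.0 kcal/mol above the minimum at the reactant end of the path, with N5-C1 at 2.02 Å (bond order 0.63).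

Does the path hold any resting place between the two ends? According to the computed profile, the path runs in one stage.

That leaves the height itself. The ring closure has a barrier of 46.6 kcal/mol in electronic energy above the minimum at the reactant end of the path at B3LYP-D3(BJ)/def2-SVP in the gas phase. Single-point energies on the same geometries yield a barrier of 46.9 kcal/mol in electronic energy above the minimum at the reactant end of the path at ωB97M-V/def2-TZVP//B3LYP-D3(BJ)/def2-SVP in the gas phase.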